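Question: which bonds change in the step `C/[C:7](C1OCCO1)=[S+:1]\[O-:8].C[C:6]#[CH:2]>>C[C@@:7]1(C2OCCO2)[S:1][O:8][C:6](C)=[CH:2]1`, and how high is its barrier?

Two new bonds have to be made: C7-C2 and O8-C6. C7-S1 drops to a single bond, and C2-C6 drops to a double bond. S1-O8 is drawn as a single bond on both sides. No bond breaks as drawn, and every atom of the two reactants stays in one molecule.

Now the structures. The first reactant, `C/[C:7](=[S+:1]\[O-:8])C1OCCO1`, is a sulfine. C7 carries a methyl group and a dioxolane ring, attached through the ring carbon that stands between the two ring oxygen atoms, and it is double-bonded to S1. S1 bears a formal positive charge, and O8, bonded to S1, bears a formal negative charge. The chain of C7, S1 and O8 therefore has two open ends, C7 and O8. The second reactant, `[CH:2]#[C:6]C`, is propyne. Its triple bond joins C2, which bears the hydrogen, to C6, which bears the methyl group.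

Each end of the chain meets one end of the triple bond: C7 pairs with C2, and O8 pairs with C6. At the transition state the reacting atoms form a ring of five atoms. The product `C[C:6]1=[CH:2][C@:7](C)(C2OCCO2)[S:1][O:8]1` has no formal charges. Its ring runs through C7, S1, O8, C6 and C2, with C2-C6 as the one double bond of that ring. C7 now has four different substituents: the methyl group, the dioxolane ring, S1 and C2. All of this belongs to one step, with one saddle point between the reactants and the product. What remains is the height of that saddle point.

No structure was relaxed in a solvent: each number there rests on single points at the gas-phase geometries and is set against the gas phase; energies are electronic, at B3LYP-D3(BJ)/def2-SVP, the barrier counted from the complex of the two partners; 0.5 kcal/mol or less counts as about the same. For this cycloaddition the calculation gives a barrier of 21.3 kcal/mol in the gas phase. For acetonitrile, the conductor-like model raises the barrier by 1.1 kcal/mol; SMD raises it by 0.9 kcal/mol. For toluene, the conductor-like model raises the barrier by 0.7 kcal/mol; SMD raises it by 0.5 kcal/mol: the second counts as about the same as in the gas phase. In the conductor-like model the barrier comes out about the same in acetonitrile and in toluene: 0.4 kcal/mol apart. Charges are IAO charges. The labelled atoms are C7, S1 and O8 of the sulfine and C2 and C6 of propyne: C7-C2 and O8-C6 form, C7-S1 drops to a single bond, C2-C6 drops to a double bond, and S1-O8 is drawn single on both sides. The labelled atoms bear 0.33 e less charge, whatever its sign, at the transition state than at the reactant end of the path. In every 100 steps computed alike whose labelled atoms bear over 0.10 e less charge, signs aside, at the transition state, acetonitrile in the conductor-like model lowers the barrier in 31, raises it in 34 and leaves it about the same in 35: this step belongs to the 34 with the higher barrier; in SMD acetonitrile raises this step's barrier. Oxidised sulfur needs a larger basis than def2-SVP. With the geometries unchanged, a better level, ωB97M-V/def2-TZVP, gives this step a gas-phase barrier of 28.8 kcal/mol.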